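Which bonds does the step `CO[C:9]([O:1][CH2:7][C:2](c1cccc(F)c1)=[CH2:3])=[S:4]>>CO[C:9](=[O:1])[S:4][CH2:3][C:2](c1cccc(F)c1)=[CH2:7]` make and break, and what stands on each side of it?

S4-C3 is the bond to be made, and O1-C7 is the bond to be broken. The step drawn here, read from left to right, is a [3,3] rearrangement of an O-allylic thiono compound to the S-allylic thiolo compound, drawn as one step.

On the left stands `[CH2:3]=[C:2]([CH2:7][O:1][C:9](=[S:4])OC)c1cccc(F)c1`. The carbon C9 carries a methoxy group through a single bond, O1 through a single bond, and S4 through a double bond. O1 links C9 to C7, a methylene carbon, and C7 is joined to C2. C2 is an alkene carbon: it bears a phenyl ring with a fluorine atom meta to the point of attachment, and its double bond runs to C3, a terminal methylene carbon. Read from sulfur, the reactant holds a chain of six atoms, S4, C9, O1, C7, C2 and C3, and the new S4-C3 bond joins the two ends of that chain.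

On the right stands `[CH2:7]=[C:2]([CH2:3][S:4][C:9](=[O:1])OC)c1cccc(F)c1`. Here O1 is bonded to C9 alone, and S4 stands between C9 and C3. C3 is now a methylene carbon bonded to S4 and C2, while C7 has become the terminal methylene carbon. On the heteroatom side, S4-C9 drops to a single bond and C9-O1 rises to a double bond. On the carbon side, C2-C3 drops to a single bond and C7-C2 rises to a double bond.

One set of geometries, optimised at B3LYP-D3(BJ)/def2-SVP, serves both levels; a reaction energy is the difference between the reactant and the product, each at its lowest located minimum; all energies are electronic energies in the gas phase. This step's reaction energy is -15.0 kcal/mol at M06-2X/def2-TZVP and -16.7 kcal/mol at ωB97M-V/def2-TZVP: the reaction energy shifts by -1.7 kcal/mol. For this class (344 counted steps), the median shift is -1.4 kcal/mol and eight of ten fall between -1.8 kcal/mol and -1.1 kcal/mol; this step, one of those counted, lies inside that span. For a further step in this class, take 1.4 kcal/mol off its reaction energy at M06-2X/def2-TZVP to estimate the one at ωB97M-V/def2-TZVP, usually to within 0.4 kcal/mol, that span's farthest reach from its median; such a margin covers the move from one level to the other and says nothing of the error left at the second. Worked on this step, -15.0 kcal/mol less 1.4 kcal/mol makes -16.4 kcal/mol; the value computed at ωB97M-V/def2-TZVP is -16.7 kcal/mol; the difference, 0.3 kcal/mol, is inside the margin.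

How often such an estimate holds was counted on some computed cases of the class; for further cases it may hold less often.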